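`C=[CH:7][NH:2][C:6](=O)[NH:9]N`

A vinyl group on N2 through C7, the carbonyl carbon C6 with its oxygen between N2 and N9, and a terminal amino group on N9: those are the neighbours of the reacting atoms in `C=[CH:7][NH:2][C:6](=O)[NH:9]N>>C=[CH:7][NH:9]N.O=[C:6]=[NH:2]`. A class here gathers steps in which the same bonds change; in this step a carbon-nitrogen bond forms, two carbon-nitrogen bonds break and a carbon-nitrogen single bond becomes a double bond; its fellow members are steps that start from one molecule, from a public data set, recomputed here. For the class it counts which bonds change and which of them share an atom, nothing else in the molecule; no member has more than 10 non-hydrogen atoms.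

The reactant is a semicarbazide with the vinyl group on its far nitrogen, N2. C7 is the inner vinyl carbon and bears one hydrogen and the methylene end. N2 bears one hydrogen and stands between C7 and C6. C6 bears the carbonyl oxygen beside its two nitrogens. N9 bears one hydrogen and the terminal amino group. One molecule goes in and two come out. N9-C7 forms, N2-C7 breaks and N9-C6 breaks, all in the same step, and N2-C6 rises to a double bond. At the saddle point C7, N2, C6 and N9 stand in a ring of four atoms. One product is vinylhydrazine, whose new bond joins C7 to N9. The other is isocyanic acid, where C6 has double bonds to N2 and to oxygen, and N2 bears C6 and one hydrogen.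

Counted from the minimum at the reactant end of the path: electronic energies, gas phase, geometries from B3LYP-D3(BJ)/def2-SVP throughout. This step's barrier reads 65.9 kcal/mol at B3LYP-D3(BJ)/def2-SVP and 64.3 kcal/mol at ωB97M-V/def2-TZVP, a move by -1.6 kcal/mol. Among the 162 steps of its class computed alike the median move is +0.1 kcal/mol; between -2.4 kcal/mol and +4.5 kcal/mol lie eight of ten: this step lies inside that span. In the median the class hardly moves, by +0.1 kcal/mol: what matters is the allowance; for a next step computed alike expect the barrier at ωB97M-V/def2-TZVP within 4.4 kcal/mol of its barrier at B3LYP-D3(BJ)/def2-SVP plus the class's median: in the class itself that held for eight of ten or more of the steps. If nothing is added, this step's barrier at B3LYP-D3(BJ)/def2-SVP is 1.6 kcal/mol off the one at ωB97M-V/def2-TZVP; once the median is added the distance is 1.7 kcal/mol (the sum: 66.0 kcal/mol): within the allowance; for this one step adding the median widens the miss. This step is itself among the 162 steps counted.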